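`C[c:9]1[n:8][n:4][n:6](-c2ccccc2C2CCC2)[n:1]1`

Look at the ring as drawn and ask what sits on the atoms that react. C9 carries a methyl group and is bonded to N1 and N8. N6 carries the aryl ring, and that ring has a cyclobutyl group on the carbon next to the point of attachment. N1 sits between C9 and N6, and N4 and N8 carry no group at all.

Now write out the reaction: `C[c:9]1[n:8][n:4][n:6](-c2ccccc2C2CCC2)[n:1]1>>C[C:9]#[N+:1][N-:6]c1ccccc1C1CCC1.[N:8]#[N:4]`.

As drawn, from left to right, this step is a loss of dinitrogen from a 2-substituted tetrazole to a nitrile imine.

Which bonds go? C9-N8 and N6-N4 break, and the pair N8 and N4 leaves as dinitrogen.

What would you expect from these structures? The forecaster reasoned that the ring would have to give up its cyclic delocalization. It reasoned that the new triple bond in dinitrogen would pay a great deal of that back. The forecaster assumed that gas release and entropy would drive this step, and it expected a clearly uphill electronic reaction energy. It also expected that this fragmentation would need strong heating.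

So how high is the barrier? Fix the convention first: unless something else is named, barriers are counted from the reactant at its lowest located minimum and given in electronic energy, in the gas phase, at ωB97M-V/def2-TZVP//B3LYP-D3(BJ)/def2-SVP.

The calculation gives a barrier of 46.4 kcal/mol above the reactant at its lowest located minimum, in electronic energy at ωB97M-V/def2-TZVP//B3LYP-D3(BJ)/def2-SVP in the gas phase.

The blind forecast of 38.0 kcal/mol for the barrier in electronic energy above the reactant at its lowest located minimum at ωB97M-V/def2-TZVP//B3LYP-D3(BJ)/def2-SVP in the gas phase was 8.4 kcal/mol too low.

But which barrier do you mean? Take the kinds of energy one at a time. Next comes a barrier of 42.8 kcal/mol above the reactant at its lowest located minimum, in electronic energy with zero-point energy at ωB97M-V/def2-TZVP//B3LYP-D3(BJ)/def2-SVP in the gas phase. With enthalpy you reach a barrier of 43.5 kcal/mol above the reactant at its lowest located minimum, in enthalpy at ωB97M-V/def2-TZVP//B3LYP-D3(BJ)/def2-SVP in the gas phase. For free energy you find a barrier of 42.0 kcal/mol above the reactant at its lowest located minimum, in free energy (harmonic, 1 atm) at ωB97M-V/def2-TZVP//B3LYP-D3(BJ)/def2-SVP in the gas phase, and the treatment of low modes brings a barrier of 42.2 kcal/mol above the reactant at its lowest located minimum, in free energy (low modes after Grimme, 1 atm) at ωB97M-V/def2-TZVP//B3LYP-D3(BJ)/def2-SVP in the gas phase.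

Now the standard state. It names the reference concentration to which every dissolved species is referred when its free energy is counted. On that footing you have a barrier of 42.0 kcal/mol above the reactant at its lowest located minimum, in free energy (harmonic, 1 M) at ωB97M-V/def2-TZVP//B3LYP-D3(BJ)/def2-SVP in the gas phase, and with the low modes again a barrier of 42.2 kcal/mol above the reactant at its lowest located minimum, in free energy (low modes after Grimme, 1 M) at ωB97M-V/def2-TZVP//B3LYP-D3(BJ)/def2-SVP in the gas phase.

And where do you start counting? The path has a minimum of its own at its beginning. Counted from there, you get a barrier of 45.2 kcal/mol above the minimum at the reactant end of the path, in electronic energy at ωB97M-V/def2-TZVP//B3LYP-D3(BJ)/def2-SVP in the gas phase.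

Where does the step lead?

This step has a reaction energy of 18.5 kcal/mol between the minima at the two ends of the path, in electronic energy at ωB97M-V/def2-TZVP//B3LYP-D3(BJ)/def2-SVP in the gas phase.

It also has a reaction energy of 16.1 kcal/mol between the minima at the two ends of the path, in electronic energy at B3LYP-D3(BJ)/def2-SVP in the gas phase.

You can also quote a reaction energy of 22.1 kcal/mol between the separate, relaxed molecules of the two sides, in electronic energy at ωB97M-V/def2-TZVP//B3LYP-D3(BJ)/def2-SVP in the gas phase.

The blind forecast of 22.0 kcal/mol for the reaction energy in electronic energy between the separate, relaxed molecules of the two sides at ωB97M-V/def2-TZVP//B3LYP-D3(BJ)/def2-SVP in the gas phase was 0.1 kcal/mol too low, which counts as a hit.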